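A: Here is the molecule. `O=C(NC[C@@H]1OC[CH2:6][N:4]([C:3]([c:1]2ccccc2)=[O:2])[CH2:5]1)c1ccccc1Cl`

B: Start at the chlorine end: a benzene ring carries chlorine, and the neighbouring ring carbon holds a carbonyl. That carbonyl bears a nitrogen with one hydrogen, and a methylene leads from there to the stereocentre of a morpholine ring.

A: From that stereocentre, the ring reaches N4 through C5 on one path, and through the ring oxygen, a methylene and C6 on the other. N4 carries C3, which holds O2 and a phenyl ring through C1. The moving bond is C3-N4.

B: No bond forms or breaks: this is a rotation around the carbon-nitrogen bond in a tertiary amide.

A: Where do the numbers come from?

B: The energies and coordinates were computed with OrbMol v2 (a neural network potential).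

A: The forecaster saw the drawing and the motion and reasoned that rotation about C3-N4 broke the overlap of the N4 lone pair with the carbonyl, and that this lost resonance made up most of the barrier. The forecaster placed that barrier below the one for a simple dialkyl acetamide: the phenyl ring competed for the carbonyl's electron demand, and its twist away from the amide plane, forced by the ring carbon on its side, eased as the amide turned. The ring oxygen drew some density from N4 through the sigma framework, though it also cost the twisted form a little, and the isolated molecule gave the polar starting form no extra stabilisation. C5 and C6 were both methylene groups, which suggested end forms of about equal energy, with the side chain acting only through a possible weak contact between its amide hydrogen and O2. At the saddle the forecaster pictured N4 pyramidal, its lone pair roughly in the carbonyl plane, and C3-N4 stretched almost to a single bond.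

B: What was the target behind the calculation?

A: The potential imitates ωB97M-V with def2-TZVPD.

B: What did the axis do?

A: In the starting form C3-N4 is 1.37 Å, at the top of the barrier 1.44 Å, in the final form 1.37 Å. For the axis at the saddle point the guess, 1.44 Å, equals what was computed.

B: Where do the ring carbons go?

A: In the starting form C6 stands on the side of O2, and in the final form C5 does. The torsion O2-C3-N4-C5 goes from about 155° through 61° at the top of the barrier to about 0°. At the top of the barrier the torsion angle O2-C3-N4-C6 comes to -61°; it is about 0° in the starting form and about -150° in the final form. At the top of the barrier C6 and C5 straddle the carbonyl plane and lean toward O2.

B: And the nitrogen?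

A: The sum of the three bond angles at N4 goes from 357° in the starting form to about 330° at the top of the barrier and to 354° in the final form.

B: What about the rest of the benzoyl group?

A: In the starting form C3-O2 is 1.22 Å, at the top of the barrier 1.21 Å, in the final form 1.22 Å. C3-C1 moves from 1.50 Å through 1.49 Å at the top of the barrier to 1.50 Å. The group joined through C3-C1 turns as well.

B: Now the energy.

A: Energies are gas-phase electronic energy, measured from the starting form. The path begins with a climb of 11.4 kcal/mol to the saddle point. The path was followed from one initial conformer.

B: How did the forecast do?

A: The guess for the barrier, 13.5 kcal/mol, came out 2.1 kcal/mol too high.

B: How do the two ends compare?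

A: The end minus the start comes to 0.5 kcal/mol, and the two count as level.

B: What remains open?

A: Only one of the two ways over the top was followed.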